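`[H]/N=[CH:6]\[CH3:4].C[CH:8]=[CH2:1]`

Six reacting atoms, C6, H6, C8, C1, H4 and C4, make up the ring at the saddle point of this step, which is drawn as `[H]/N=[CH:6]\[CH3:4].C[CH:8]=[CH2:1]>>N=[C:6]=[CH2:4].C[CH2:8][CH3:1]`. The steps classed with this one are steps that start from two molecules, taken from a public data set and computed anew; they share one pattern of bonds with it: two carbon-hydrogen bonds form, two carbon-hydrogen bonds break, a carbon-carbon single bond becomes a double bond and a carbon-carbon double bond becomes a single bond. Membership goes by the changing bonds and by which of them share an atom, not by what else the molecules bear; the largest member has 10 non-hydrogen atoms. Ethanimine, `[H]/N=[CH:6]\[CH3:4]`, is a two-carbon imine: C6 carries a double bond to a nitrogen that bears its own hydrogen, along with the hydrogen H6 and the methyl carbon C4, one of whose three hydrogens is H4. Propene, `[CH2:1]=[CH:8]C`, has its double bond between C8 and C1: C8 carries a methyl group and one hydrogen, and C1 is a methylene end with two hydrogens. C6-H6 and C4-H4 break, on neighbouring carbons of the imine. H6-C8 and H4-C1 form, on neighbouring carbons of propene. C4-C6 rises to a double bond, and C8-C1 drops to a single bond. New on the right are ketenimine, `[CH2:4]=[C:6]=N`, in which C6 bears no hydrogen and has double bonds to both nitrogen and C4, a methylene carbon, and propane, `C[CH2:8][CH3:1]`, in which C8 bears two hydrogens and C1 is a methyl carbon. Both barriers count from the separated molecules, at B3LYP-D3(BJ)/def2-SVP in the gas phase, with geometries and harmonic frequencies of that level; in this class two molecules meet at the saddle point. Zero-point energy is what a molecule's vibrations keep at absolute zero; a barrier takes in its change from starting point to saddle point. -3.6 kcal/mol: that is the correction of this step, whose barrier is 53.2 kcal/mol in electronic energy and 49.6 kcal/mol with zero-point energy. 74 steps of the class are counted: their median correction is -3.3 kcal/mol, and four of five run from -4.0 kcal/mol to -2.7 kcal/mol; this step's correction lies inside that range. The rule to carry over: electronic barrier less 3.3 kcal/mol gives the barrier with zero-point energy, within 0.7 kcal/mol for at least four in five counted steps. The rule's answer for this step is 49.9 kcal/mol, the calculated barrier 49.6 kcal/mol; they part by 0.3 kcal/mol: inside the margin. This step's electronic barrier is better taken from ωB97M-V/def2-TZVP, which on the same geometries gives 62.5 kcal/mol.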